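Which bonds change in the step `C[CH:8]=[CH2:5].N[CH:9](N)[NH2:6]>>N[C:9](N)=[NH:6].C[CH2:8][CH3:5]`, and what barrier does it have? Propene contributes a carbon-carbon double bond between C8, which bears a methyl group and one hydrogen, and C5, a methylene end. Its partner is triaminomethane, whose C9 bears one hydrogen, H9, and three nitrogens: two amino groups and N6, an amino nitrogen with two hydrogens, one of them H6. The class of this step gathers steps that start from two molecules, drawn from a public data set and recomputed at one level, in each of which, as here, two carbon-hydrogen bonds form, a carbon-hydrogen bond breaks, a hydrogen-nitrogen bond breaks, a carbon-nitrogen single bond becomes a double bond and a carbon-carbon double bond becomes a single bond. Membership goes by the changing bonds and by which of them share an atom, not by what else the molecules bear; the largest member has 10 non-hydrogen atoms. Triaminomethane is the source of both hydrogens: H9-C9 breaks and C8-H9 forms, and H6-N6 breaks and C5-H6 forms. In the same step, C9-N6 rises to a double bond and C8-C5 drops to a single bond. Neither molecule bears a charge as drawn, and the two bonds that break are both bonds to hydrogen. At the saddle point the reacting atoms form a ring of six atoms, C8, H9, C9, N6, H6 and C5, with both molecules in it. One product is guanidine, `[NH:6]=[C:9](N)N`, in which C9 now bears no hydrogen and N6 bears one. The other is propane, `C[CH2:8][CH3:5]`, with C8 as a methylene group bearing the former H9 and C5 as a methyl group bearing the former H6. Both barriers count from the separated molecules, at B3LYP-D3(BJ)/def2-SVP, with geometries and harmonic frequencies of that level, as ideal gases at 298.15 K and 1 atm each; in this class two molecules meet at the saddle point. To the electronic barrier are added the changes in zero-point energy and thermal enthalpy and the entropy term, which is minus the temperature times the change in entropy. This step's barrier goes from 33.4 kcal/mol in electronic energy to 41.8 kcal/mol in free energy: by +8.4 kcal/mol. The entropy term alone comes to +12.2 kcal/mol: at the saddle point two molecules move as one unit, and free motion has turned into vibration. Among 51 steps of this class the correction runs from +7.5 kcal/mol to +9.2 kcal/mol in four cases of five, with +8.4 kcal/mol as its median; the step told here lies inside that range. An estimate for a further step of the class: its electronic barrier and 8.4 kcal/mol on top, give or take 0.9 kcal/mol; at least four counted steps in five bear that out. Here: 33.4 kcal/mol plus 8.4 kcal/mol makes 41.8 kcal/mol, against 41.8 kcal/mol computed: 0.0 kcal/mol apart, inside the margin. B3LYP-D3(BJ)/def2-SVP puts this step's electronic barrier too low: on the same geometries ωB97M-V/def2-TZVP gives 45.2 kcal/mol.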